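Which bonds have to be made and broken in `[CH:8]#[N+:4][S-:5].C[CH:2]=[O:9]>>C[C@@H:2]1[S:5][N:4]=[CH:8][O:9]1`?

The step drawn here, read from left to right, is a 1,3-dipolar cycloaddition of a nitrile sulfide to a carbonyl group.

Two bonds form, C8-O9 and S5-C2, and none breaks outright. O9-C2 drops to a single bond, and C8-N4, triple in the reactant, is drawn double in the product.

What does each molecule bring to those bonds? The nitrile sulfide `[CH:8]#[N+:4][S-:5]` is a chain of three heavy atoms: C8 carries one hydrogen, N4 in the middle bears the formal positive charge, and S5 at the end bears the formal negative charge. In acetaldehyde, `C[CH:2]=[O:9]`, the carbonyl carbon C2 carries a methyl group and one hydrogen, and O9 is the carbonyl oxygen.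

What stands at the end? The product `C[C@H:2]1[O:9][CH:8]=[N:4][S:5]1` is a five-membered ring with no formal charges. C2 is a stereocentre there, carrying methyl, hydrogen, S5 and O9.

One level serves throughout, B3LYP-D3(BJ)/def2-SVP, and the energies are electronic; as its zero a barrier has the separated molecules; nothing was optimised in a solvent model: the gas-phase geometries are kept, and the energy in such a model is computed on them as they are.

From the gas phase to a conductor-like polarizable continuum model of toluene this step's barrier goes from 3.8 kcal/mol to 5.9 kcal/mol, a shift of +2.1 kcal/mol with the change of medium.

Looking at all 52 counted steps of this class, the shifts centre on a median of +1.9 kcal/mol, with eight of ten inside +1.2 kcal/mol to +2.7 kcal/mol; this step, itself counted, lies within that span.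

If a further step of this class is in question, the barrier in the gas phase plus 1.9 kcal/mol serves as the estimate of the one in the conductor-like model of toluene; that estimate has a margin of 0.8 kcal/mol, the span's greatest distance from the median; the margin takes up the spread of the shift: how near a continuum model comes to a real solvent is another matter.

On the present step 3.8 kcal/mol plus 1.9 kcal/mol comes out at 5.7 kcal/mol; the barrier computed in the conductor-like model of toluene is 5.9 kcal/mol; the two lie 0.2 kcal/mol apart, inside the margin; the barrier in the gas phase, left as it is, lies 2.1 kcal/mol from the value computed in the conductor-like model of toluene.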